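Which groups sit on the reacting atoms, before any number is allowed in? The step is drawn as `C[S@@:8](=[O:1])[CH2:3][CH2:2]c1cccc(C#N)c1>>C[S:8][OH:1].N#Cc1cccc([CH:2]=[CH2:3])c1`. S8 carries a methyl group and the oxygen O1, and it is bonded to the methylene carbon C3. C3 is joined to C2, which holds H2 and an aryl ring, and that ring has a cyano group meta to C2. What has to change? H2-O1 forms, H2-C2 breaks and C3-S8 breaks, while C2-C3 rises to a double bond and O1-S8 drops to a single bond.

The step drawn here, read from left to right, is a sulfoxide syn elimination.

How high should the climb be? The forecaster reasoned that a benzylic hydrogen and an electron-poor ring would lower the barrier. It expected that barrier to lie beneath that of a plain sulfoxide. And how should the two ends compare? The forecaster reasoned that two bonds to carbon would be traded for an oxygen-hydrogen bond and a carbon-carbon pi bond. It thought conjugation of the new double bond with the ring would pull the balance downhill, but it judged the sulfur-bearing product a weak one. The forecaster concluded that the step would end uphill in electronic energy.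

A height needs its terms stated before it can be quoted. Unless something else is named, an energy here is an electronic energy at ωB97M-V/def2-TZVP on geometries from B3LYP-D3(BJ)/def2-SVP in the gas phase, and a barrier is counted from the reactant at its lowest located minimum.

So what does the saddle point cost? The calculation arrives at a barrier in electronic energy above the reactant at its lowest located minimum at ωB97M-V/def2-TZVP//B3LYP-D3(BJ)/def2-SVP in the gas phase that comes to 33.8 kcal/mol. The blind forecast of 27.0 kcal/mol for the barrier in electronic energy above the reactant at its lowest located minimum at ωB97M-V/def2-TZVP//B3LYP-D3(BJ)/def2-SVP in the gas phase was 6.8 kcal/mol too low.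

Can one number be trusted alone, or does it depend on the level applied to the same structures? The barrier in electronic energy above the reactant at its lowest located minimum in the gas phase, always with the saddle point and the minima on both sides as optimised at B3LYP-D3(BJ)/def2-SVP, comes to 23.1 kcal/mol at B3LYP-D3(BJ)/def2-SVP, 24.1 kcal/mol at PBE0-D3(BJ)/def2-SVP, 29.1 kcal/mol at ωB97X-D/6-311+G(d,p), 33.3 kcal/mol at ωB97X-D/def2-TZVP and 33.8 kcal/mol at ωB97M-V/def2-TZVP. How far do two of these entries stand from the level that made the geometries? Going from B3LYP-D3(BJ)/def2-SVP to ωB97X-D/6-311+G(d,p)//B3LYP-D3(BJ)/def2-SVP, in electronic energy in the gas phase, raises the barrier, counted from the reactant at its lowest located minimum, by 6.0 kcal/mol. In the same comparison, going from B3LYP-D3(BJ)/def2-SVP to ωB97X-D/def2-TZVP//B3LYP-D3(BJ)/def2-SVP, in electronic energy in the gas phase, raises the barrier, counted from the reactant at its lowest located minimum, by 10.2 kcal/mol.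

One question remains: where does the step lead? The path has a reaction energy in electronic energy between the minima at the two ends of the path at ωB97M-V/def2-TZVP//B3LYP-D3(BJ)/def2-SVP in the gas phase that comes to 10.5 kcal/mol. It also has a reaction energy in electronic energy between the minima at the two ends of the path at B3LYP-D3(BJ)/def2-SVP in the gas phase that comes to 1.4 kcal/mol. The two sides have a reaction energy in electronic energy between the separate, relaxed molecules of the two sides at ωB97M-V/def2-TZVP//B3LYP-D3(BJ)/def2-SVP in the gas phase that comes to 18.6 kcal/mol. The blind forecast of 4.0 kcal/mol for the reaction energy in electronic energy between the separate, relaxed molecules of the two sides at ωB97M-V/def2-TZVP//B3LYP-D3(BJ)/def2-SVP in the gas phase was 14.6 kcal/mol too low.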